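`C=C[N:4]=[N+:6]=[N-:5].C[C:1]#[C:9]C(F)F`

Two bonds have to be made on this board, N4-C9 and N5-C1, and we write the step as drawn: `C=C[N:4]=[N+:6]=[N-:5].C[C:1]#[C:9]C(F)F>>C=C[n:4]1[n:6][n:5][c:1](C)[c:9]1C(F)F`. The step drawn here, read from left to right, is a 1,3-dipolar cycloaddition of an azide to an alkyne.

Let us read the partners slowly. In the azide `C=C[N:4]=[N+:6]=[N-:5]` the vinyl group stands on N4, N6 in the middle carries the positive formal charge, and N5 at the terminus carries the negative one. In the alkyne `C[C:1]#[C:9]C(F)F` the methyl group stands on C1 and the difluoromethyl group stands on C9. C9-C1 is drawn as a triple bond there, and N6-N5 is drawn as a double bond in the azide. The drawing marks no bond as broken.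

Now the other side of the arrow. The product `C=C[n:4]1[n:6][n:5][c:1](C)[c:9]1C(F)F` holds a ring of five atoms. Walking round that ring we meet N4, N6, N5, C1 and C9. Each new bond joins a nitrogen to a carbon: the nitrogen with the vinyl group is bonded to the carbon with the difluoromethyl group, and the terminal nitrogen is bonded to the carbon with the methyl group. N6 gains no new partner and stays between N4 and N5.

We need a convention for the energies and one for the bonds, and then we can walk from the two partners toward the ring. Unless something else is named, an energy here is an electronic energy at B3LYP-D3(BJ)/def2-SVP in the gas phase and a barrier is counted from the complex of the two partners. The bond orders are of Wiberg's kind, in the IAO basis.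

Where on the path does the transition state lie? The transition state is reached at 31% of the stretch of the path in which the bonds change. What do N4-C9 and N5-C1 look like at this saddle point? 31% into the stretch of the path in which the bonds change, the electronic energy at B3LYP-D3(BJ)/def2-SVP in the gas phase stands at 19.0 kcal/mol above the complex of the two partners; N4-C9 is 2.20 Å long (bond order 0.26), N5-C1 is 2.15 Å long (0.30).

How high is the climb to it? The climb comes out as a barrier of 19.0 kcal/mol in electronic energy above the complex of the two partners at B3LYP-D3(BJ)/def2-SVP in the gas phase. Beside it stands a barrier of 23.6 kcal/mol in electronic energy above the complex of the two partners at ωB97M-V/def2-TZVP//B3LYP-D3(BJ)/def2-SVP in the gas phase.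

How far have the forming bonds moved in bond order at the saddle point? At the transition state the two forming bonds stand, on average, at 22% of their change in bond order; under 40% counts as early and over 60% as late, so it is early; the per cent of the stretch measures something else, the place on the way. The path has a single stage.

We walk on past the saddle point, with our eyes on the same two pairs of atoms. What do N4-C9 and N5-C1 look like at the close of the stretch in which they change? 100% into the stretch of the path in which the bonds change, the electronic energy at B3LYP-D3(BJ)/def2-SVP in the gas phase stands at 45.0 kcal/mol below the complex of the two partners; N4-C9 is 1.47 Å long (bond order 1.13), N5-C1 is 1.38 Å long (1.26). At 100% of that stretch the path is not yet at its end: the energy there lies 19.8 kcal/mol above the minimum at the product end of the path. Over the step as drawn, the calculation gives a reaction energy that comes to -64.8 kcal/mol in electronic energy between the minima at the two ends of the path at B3LYP-D3(BJ)/def2-SVP in the gas phase.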